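Nothing needs computing to read the drawing, so start there. In `O=c1[cH:1][cH:7][c:5](C(F)(F)F)[cH:8]o1` the ring carbon C8 sits beside the ring oxygen, C1 sits beside the carbonyl carbon, and a trifluoromethyl group stands on C5. The alkyne `C[C:3]#[C:4]C(F)(F)F` carries a methyl group on C3 and a trifluoromethyl group on C4. As drawn, the reaction is `O=c1o[cH:8][c:5](C(F)(F)F)[cH:7][cH:1]1.C[C:3]#[C:4]C(F)(F)F>>C[C:3]1=[C:4](C(F)(F)F)[C@@H:1]2C(=O)O[C@H:8]1[C:5](C(F)(F)F)=[CH:7]2`, and two new bonds form, C1-C4 and C8-C3. The second ring, `CO[c:5]1[cH:7][cH:1]c(=O)o[cH:8]1`, has a methoxy group on C5 and meets the same alkyne: `CO[c:5]1[cH:7][cH:1]c(=O)o[cH:8]1.C[C:3]#[C:4]C(F)(F)F>>CO[C:5]1=[CH:7][C@H:1]2C(=O)O[C@@H:8]1[C:3](C)=[C:4]2C(F)(F)F`. C5 itself receives no new bond, but its neighbour C8 does.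

What could be claimed from that alone? The forecaster reasoned that the trifluoromethyl group would leave the alkyne short of electrons. A diene rich in electrons should then suit it. The methoxy oxygen should feed its lone pair into the diene and improve the match with the alkyne. The trifluoromethyl group on C5 would pull electron density out of the ring and leave both partners electron-poor. The forecaster concluded that the methoxy member would have the lower barrier by a gap of definite size.

The level is ωB97M-V/def2-TZVP//B3LYP-D3(BJ)/def2-SVP in the gas phase and the energies are given in electronic energy, unless something else is named; a barrier is counted from the separated molecules. The blind forecast that the methoxy member would have the lower barrier holds: the barrier in electronic energy above the separated molecules at ωB97M-V/def2-TZVP//B3LYP-D3(BJ)/def2-SVP in the gas phase for the trifluoromethyl member, 21.9 kcal/mol, is higher than that for the methoxy member, 20.2 kcal/mol. Concerning the size of the gap, the blind forecast of 3.5 kcal/mol for the gap by which the methoxy member would lie below the other, both barriers taken in electronic energy above the separated molecules at ωB97M-V/def2-TZVP//B3LYP-D3(BJ)/def2-SVP in the gas phase, came out 1.8 kcal/mol too large, which counts as a hit. Going from the trifluoromethyl group to the methoxy group on C5, the barrier in electronic energy above the separated molecules at ωB97M-V/def2-TZVP//B3LYP-D3(BJ)/def2-SVP in the gas phase of the methoxy member lies 1.7 kcal/mol below that of the trifluoromethyl member.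

That leaves the transition states themselves to inspect, and a sceptic wants them bond by bond and atom by atom. Two things have to be settled there: how far the reaction has come, and how evenly the new bonds form. For that, the bond orders are of Wiberg's kind, in the IAO basis and the charges are IAO charges, at B3LYP-D3(BJ)/def2-SVP. How far along the path does each transition state stand? The transition state is early in both members.

The changed group stands on C5. C8 is bonded to C5, whereas C1 is reached from C5 only through C7. Are C8-C3 and C1-C4 in balance? C8-C3 and C1-C4 are about equally far along at the transition state of the trifluoromethyl member. And how evenly do the bonds change in each member? The synchronicity at the transition state of the methoxy member, 0.92, is smaller than that at the transition state of the trifluoromethyl member, 1.00. The two members are about the same in the mean share of their change in bond order that the two forming bonds have made, the charge on C1 and the charge on C3, all at the transition state.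

Where does each step end? The reaction energy in electronic energy between the separate, relaxed molecules of the two sides at ωB97M-V/def2-TZVP//B3LYP-D3(BJ)/def2-SVP in the gas phase for the trifluoromethyl member, -42.6 kcal/mol, is higher than that for the methoxy member, -47.8 kcal/mol.

Two atoms remain to be checked, C4 of the alkyne and C8 of the ring. The charge on C4 at the transition state of the trifluoromethyl member, -0.12 e, is more positive than that at the transition state of the methoxy member, -0.15 e. The charge on C8 at the transition state of the methoxy member, 0.07 e, is more negative than that at the transition state of the trifluoromethyl member, 0.11 e. Does the barrier go with the charge on C8 at the transition state?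

In this pair the lower barrier in electronic energy above the separated molecules at ωB97M-V/def2-TZVP//B3LYP-D3(BJ)/def2-SVP in the gas phase goes with the less positive charge on C8 at the transition state.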